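How high is the barrier for `C[SiH:5](C)[CH2:9][C:4](C1CCCC1)=[O:1]>>C[SiH:5](C)[O:1][C:4](C1CCCC1)=[CH2:9]`, and what does the transition state of this step look like?

Let us begin with what the forecaster had to work from. It saw the structures, the bonds that change, the level, the medium and the question, and it saw none of the numbers of the calculation. You can stand in the same place, so read the drawing with me.

The reactant is `C[SiH:5](C)[CH2:9][C:4](=[O:1])C1CCCC1`. C4 is a carbonyl carbon: it carries O1 by a double bond, a cyclopentyl group on one side and the methylene carbon C9 on the other. C9 in turn is bonded to Si5, and Si5 bears two methyl groups and one hydrogen. The product is `[CH2:9]=[C:4]([O:1][SiH:5](C)C)C1CCCC1`. There C4 still carries the cyclopentyl group, but it is doubly bonded to C9 and singly bonded to O1, and O1 holds Si5. Compare the two drawings. Si5-C9 breaks and Si5-O1 forms. C4-O1 drops to a single bond, and C9-C4 rises to a double bond. The step drawn here, read from left to right, is a 1,3-shift of a silyl group from carbon to oxygen.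

Now the forecast itself. The forecaster pictured silicon bridged between C9 and O1 in one concerted shift. It reasoned that silicon would be pentacoordinate there, with the hydrogen and the two methyl groups in the remaining positions. The forecaster expected the trade of a silicon-carbon bond for a much stronger silicon-oxygen bond to make the step clearly downhill. It argued that the bridge would still bend the angles at silicon and at C4, and that this would cost energy at the saddle point. It reasoned that silicon would expand its coordination readily, and that this would ease the climb. At the saddle point the forecaster expected Si5-C9 to be stretched well beyond its normal length. It expected Si5-O1 to be formed to a good degree by then. The forecaster judged bond breaking and bond making to be roughly balanced. It thought the driving force would move the saddle only moderately toward the reactant. The forecaster concluded that the transition state would be central.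

Now to the calculation, and first to the energies. The level is ωB97M-V/def2-TZVP//B3LYP-D3(BJ)/def2-SVP in the gas phase and the energies are given in electronic energy, unless something else is named; a barrier is counted from the reactant at its lowest located minimum. For the step as a whole the calculation gives a -9.1 kcal/mol reaction energy in electronic energy between the separate, relaxed molecules of the two sides at ωB97M-V/def2-TZVP//B3LYP-D3(BJ)/def2-SVP in the gas phase.

Next come the surroundings. Going from the gas phase to a conductor-like polarizable continuum model of acetonitrile at B3LYP-D3(BJ)/def2-SVP, in electronic energy, raises the barrier, counted from the reactant at its lowest located minimum, by 1.1 kcal/mol. With the second model of that solvent, going from the gas phase to the SMD (solvation model based on density) continuum model of acetonitrile at B3LYP-D3(BJ)/def2-SVP, in electronic energy, moves the barrier, counted from the reactant at its lowest located minimum, by 0.8 kcal/mol, which counts as about the same. Then going from the gas phase to a conductor-like polarizable continuum model of toluene at B3LYP-D3(BJ)/def2-SVP, in electronic energy, moves the barrier, counted from the reactant at its lowest located minimum, by 0.6 kcal/mol, which counts as about the same. To complete the set, going from the gas phase to the SMD (solvation model based on density) continuum model of toluene at B3LYP-D3(BJ)/def2-SVP, in electronic energy, moves the barrier, counted from the reactant at its lowest located minimum, by 0.7 kcal/mol, which counts as about the same.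

Now the height itself. The barrier in electronic energy above the reactant at its lowest located minimum in the gas phase, always with the saddle point and the minima on both sides as optimised at B3LYP-D3(BJ)/def2-SVP, comes to 33.7 kcal/mol at B3LYP-D3(BJ)/def2-SVP, 33.7 kcal/mol at B3LYP/6-31G(d), 32.5 kcal/mol at B3LYP-D3(BJ)/def2-TZVP, 33.5 kcal/mol at ωB97X-D/def2-TZVP and 30.4 kcal/mol at ωB97M-V/def2-TZVP. The blind forecast of 29.0 kcal/mol for the barrier in electronic energy above the reactant at its lowest located minimum at ωB97M-V/def2-TZVP//B3LYP-D3(BJ)/def2-SVP in the gas phase came out 1.4 kcal/mol too low, which counts as a hit.

Next the two bonds at silicon. On the carbon side the optimised structures have Si5-C9 at 1.91 Å at the reactant end of the path and Si5-C9 at 2.27 Å at the transition state. The forecast of 2.20 Å for Si5-C9 came out 0.07 Å too short, which counts as a hit. Turn now to the oxygen side, where the calculation places Si5-O1 at 1.69 Å at the product end of the path and Si5-O1 at 1.96 Å at the transition state. The forecast of 2.00 Å for Si5-O1 came out 0.04 Å too long, which counts as a hit.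

What remains is the look of the saddle point. By bond order is meant the Wiberg bond order in the IAO basis, by charge the IAO charge, at B3LYP-D3(BJ)/def2-SVP. Start with where the charge sits. Si5 carries a charge of 0.97 e on Si5 at the reactant end of the path against a charge of 1.05 e on Si5 at the transition state. O1 carries a charge of -0.42 e on O1 at the reactant end of the path against a charge of -0.51 e on O1 at the transition state. C9 carries a charge of -0.57 e on C9 at the reactant end of the path against a charge of -0.54 e on C9 at the transition state.

Bond orders come next. The two bonds at silicon show a bond order of 0.43 for Si5-O1 and a bond order of 0.39 for Si5-C9. The two bonds of the carbon and oxygen backbone show a bond order of 1.36 for C9-C4 and a bond order of 1.37 for C4-O1.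

Then the motion across the saddle. The optimised structure has a single imaginary frequency of 442i cm-1. Si5-O1 makes up 28% of the stretching of the two forming and breaking bonds in the imaginary mode, and Si5-C9 makes up 72% of the stretching of the two forming and breaking bonds in the imaginary mode.

How far have the bonds come by this point? Si5-O1 has made 55% of its change in bond order at the transition state, and Si5-C9 has made 54% of its change in bond order. On average the two forming and breaking bonds stand at 55% of their change in bond order. Si5-O1 and Si5-C9 are about equally far along at the transition state, and along the path the bonds change in one stage. The blind forecast that the transition state would be central holds: the saddle point is central.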